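Which bonds have to be made, and which change, in `O=[C:6]=[CH:7]Cl.C1C[CH:8]=[CH:4]O1>>O=[C:6]1[C@H:7](Cl)[C@H:8]2CCO[C@@H:4]12`? C7-C8 and C6-C4 are the new bonds, while C7-C6 drops to a single bond and C4-C8 drops to a single bond.

The step drawn here, read from left to right, is a [2+2] cycloaddition of a ketene with an alkene to a cyclobutanone.

What is the ketene? In `O=[C:6]=[CH:7]Cl`, C6 carries the oxygen through a double bond and is doubly bonded to C7. C7 bears one chlorine and one hydrogen.

What is the alkene? `[CH:8]1=[CH:4]OCC1` is a five-membered ring of one oxygen and four carbons, with its double bond between C4 and C8. C4 bears the ring oxygen and one hydrogen. C8 bears a ring methylene group and one hydrogen.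

What does the product contain? In `O=[C:6]1[C@H:7](Cl)[C@H:8]2CCO[C@@H:4]12`, C6, C7, C8 and C4 make up a four-membered ring, which shares C4-C8 with the five-membered ring. C7, C8 and C4 are drawn with defined configurations.

A barrier is counted from the separated molecules; no structure was relaxed in a solvent model: each such model acts on the gas-phase geometries as they are; all barriers rest on electronic energies from B3LYP-D3(BJ)/def2-SVP.

This step's barrier is 16.4 kcal/mol in the gas phase and 13.9 kcal/mol in a conductor-like polarizable continuum model of toluene, a shift of -2.5 kcal/mol with the change of medium.

Taking the 79 counted steps of the class together, eight of ten shifts lie from -3.1 kcal/mol to -0.9 kcal/mol, around a median of -1.7 kcal/mol; this step belongs to those counted and lies within that span.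

If a further step of this class is in question, the class's rule gives that step's barrier in the conductor-like model of toluene as the one in the gas phase less 1.7 kcal/mol, the margin being 1.4 kcal/mol (so far does the span reach from its median); the margin is on the shift alone, not on how true the continuum model is; the margin of this class is larger than half of its median shift (1.4 kcal/mol against 1.7 kcal/mol): in eight of ten counted steps the barrier shifts the same way, by -3.1 kcal/mol at one end and -0.9 kcal/mol at the other.

On the present step 16.4 kcal/mol less 1.7 kcal/mol comes out at 14.7 kcal/mol, and the calculation in the conductor-like model of toluene has 13.9 kcal/mol, and that leaves 0.8 kcal/mol, inside the margin; without the 1.7 kcal/mol of the rule the gap is 2.5 kcal/mol.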